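Let us start with what is drawn. On one side we have `N[N:6]=[C:8]=O`: N6 carries an amino group and is doubly bonded to C8, and C8 is doubly bonded to a terminal oxygen as well. On the other side we have `N[CH:3]=[O:7]`: C3 bears one hydrogen and an amino group, and it is doubly bonded to O7. The product is `N[N:6]1[C:8](=O)[O:7][CH:3]1N`, a ring of four atoms made of N6, C8, O7 and C3. So two bonds have to appear. N6-C3 forms. C8-O7 forms. Inside the ring, C3-O7 drops to a single bond and N6-C8 drops to a single bond, while the outer oxygen on C8 stays a carbonyl oxygen.

What would one expect from these drawings alone? The forecaster reasoned that C8 should be the electrophilic site and that O7 should be the nucleophilic site of its molecule. It reasoned that the amino group on C3 would push electron density toward O7. The forecaster expected the contact between O7 and C8 to come first, with negative charge building on N6 and C3 turning electrophilic. The forecaster pictured N6 swinging onto C3 only afterwards, so it expected a path in two stages through a single transition state. The forecaster thought that closing a small ring and giving up two pi bonds should cost a good deal of energy, and that the amino groups on both partners should soften this somewhat. With one bond made and the other hardly started, the forecaster judged that the transition state would be central.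

Now we walk the path, and we need two conventions. On energies: what follows is electronic energy at B3LYP-D3(BJ)/def2-SVP in the gas phase wherever nothing else is named, with each barrier counted from the complex of the two partners. On bonding: by bond order is meant the Wiberg bond order in the IAO basis.

We look at the top of the climb and ask where the two new contacts stand there. The calculation gives this point as follows: 37% into the stretch of the path in which the bonds change, the electronic energy at B3LYP-D3(BJ)/def2-SVP in the gas phase stands at 20.9 kcal/mol above the complex of the two partners; N6-C3 is 2.24 Å long (bond order 0.19), C8-O7 is 1.64 Å long (0.55). The climb itself comes out in the calculation as a barrier of 20.9 kcal/mol in electronic energy above the complex of the two partners at B3LYP-D3(BJ)/def2-SVP in the gas phase. Beside it, the calculation gives a barrier of 20.8 kcal/mol in electronic energy above the complex of the two partners at ωB97M-V/def2-TZVP//B3LYP-D3(BJ)/def2-SVP in the gas phase. On the height, the blind forecast of 33.0 kcal/mol for the barrier in electronic energy above the complex of the two partners at B3LYP-D3(BJ)/def2-SVP in the gas phase came out 12.1 kcal/mol too high. On where the top sits, the blind forecast that the transition state would be central does not hold: judged by how far the bond changes have come, the transition state is early.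

Next we watch the nitrogen end of the ring, beyond the top. What do the two contacts look like further toward the product? In the calculation, 75% into the stretch of the path in which the bonds change, the electronic energy at B3LYP-D3(BJ)/def2-SVP in the gas phase stands at 12.0 kcal/mol above the complex of the two partners; N6-C3 is 1.80 Å long (bond order 0.62), C8-O7 is 1.42 Å long (0.88).

That leaves the sequence and the shape of the path. On the sequence, the blind forecast that C8-O7 would change before N6-C3 along the path holds: along the path C8-O7 changes before N6-C3. On the shape, the forecast that the path would run in two stages does not hold: along the path the bonds change in one stage.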